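The groups at the reacting atoms can be read off the reaction as drawn, `CC/[CH:7]=[S+:1]/[O-:9].CC(=O)[C:6]#[CH:5]>>CC[C@@H:7]1[S:1][O:9][C:6](C(C)=O)=[CH:5]1`: an ethyl group and a hydrogen sit on C7, an acetyl group sits on C6, and a hydrogen sits on C5. As drawn, from left to right, this step is a 1,3-dipolar cycloaddition of a sulfine (a thiocarbonyl oxide) to an alkyne. The sulfine `CC/[CH:7]=[S+:1]/[O-:9]` has its reacting atoms in a row of three, C7, S1 and O9. C7 is doubly bonded to S1, and S1 is singly bonded to O9. S1 carries a formal positive charge and O9 a formal negative charge, and the molecule as a whole is neutral. The alkyne `CC(=O)[C:6]#[CH:5]` has a carbon-carbon triple bond between C5 and C6. C5 is the terminal carbon of that triple bond, and C6 is joined to the carbonyl carbon of the acetyl group. The carbonyl oxygen and the methyl group of the acetyl group take no part in the bonds that change. Two bonds form in this step. C7-C5 is a new bond between the carbon of the sulfine and the terminal carbon of the alkyne. O9-C6 is a new bond between the oxygen of the sulfine and the acetyl-bearing carbon of the alkyne. C7-S1 drops to a single bond. C5-C6 is drawn as a triple bond on the left and as a double bond on the right. The drawn product `CC[C@@H:7]1[S:1][O:9][C:6](C(C)=O)=[CH:5]1` has no formal charges. What is new in it is a five-membered ring that holds sulfur and oxygen side by side and one carbon-carbon double bond. C7 is now a stereocentre bearing the ethyl group and a hydrogen, and C6 now bears both the acetyl group and O9. In this class two molecules meet at the saddle point; level, geometries and harmonic frequencies: B3LYP-D3(BJ)/def2-SVP, gas phase; both barriers count from the separated molecules. Zero-point energy is what a molecule's vibrations keep at absolute zero; a barrier takes in its change from starting point to saddle point. A correction of +1.0 kcal/mol leads from 5.9 kcal/mol in electronic energy to 6.9 kcal/mol with zero-point energy. Four in five of 615 counted reactions of the class show a correction from +0.7 kcal/mol to +1.3 kcal/mol, median +1.0 kcal/mol. For a further reaction of the class: its electronic barrier plus 1.0 kcal/mol, margin 0.3 kcal/mol: enough in at least four of five counted reactions. Here: 6.9 kcal/mol by the sum, 6.9 kcal/mol by the calculation: 0.0 kcal/mol apart, inside the margin. A basis as small as def2-SVP describes oxidised sulfur poorly. This step's electronic barrier is better taken from ωB97M-V/def2-TZVP, which on the same geometries gives 17.2 kcal/mol.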